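`C#[C:8][C@@H:6](C)[NH:4][C:5](C)=O`

On C6 of the reactant sit a methyl group, a hydrogen and the ethynyl group, attached through C8, and N4 links C6 to the acetyl carbon C5: `C#[C:8][C@@H:6](C)[NH:4][C:5](C)=O>>[H]/[N:4]=[CH:6]/C.C#[C:8][C:5](C)=O`. A class here gathers steps in which the same bonds change; in this step a carbon-carbon bond forms, a carbon-carbon bond breaks, a carbon-nitrogen bond breaks and a carbon-nitrogen single bond becomes a double bond; its fellow members are steps that start from one molecule, from two public data sets, recomputed here. The class takes in which changing bonds share an atom and leaves out all else in a structure; in size the members go up to 10 non-hydrogen atoms. The starting molecule is a secondary amide: N4 bears one hydrogen, the acetyl group and the stereocentre C6. C5 carries the carbonyl oxygen and a methyl group. C8 is the inner carbon of the carbon-carbon triple bond, and the terminal carbon beyond it bears one hydrogen. The reacting atoms stand in an open chain, C8 to C6 to N4 to C5, with the two ends unconnected. One molecule goes in and two come out. C5-C8 forms, joining the alkyne carbon to the carbonyl carbon. C6-C8 breaks, taking the ethynyl group off the stereocentre. N4-C5 breaks, parting the nitrogen from its acetyl group. C6-N4 rises to a double bond. At the saddle point C5, C8, C6 and N4 form a ring of four atoms. One product is an imine in which N4 now bears its hydrogen and C6 bears a hydrogen and the methyl group, with the stereocentre gone. The other is an alkynyl ketone, in which C5 now bears the ethynyl group in place of nitrogen. Electronic energies in the gas phase, barriers from the minimum at the reactant end of the path; both levels on geometries from B3LYP-D3(BJ)/def2-SVP. The barrier of this step: 83.6 kcal/mol at B3LYP-D3(BJ)/def2-SVP; 84.2 kcal/mol at ωB97M-V/def2-TZVP; the move, +0.6 kcal/mol. The 162 steps of its class computed alike show +2.0 kcal/mol in the median for that change, eight of ten between -2.4 kcal/mol and +4.5 kcal/mol: this step lies inside that span. The class moves by +2.0 kcal/mol in the median, by less than its allowance; on a single step the median may help or not; what carries over to a next step computed alike is the barrier at B3LYP-D3(BJ)/def2-SVP plus the class's median, with an allowance of 4.4 kcal/mol, as an estimate of the barrier at ωB97M-V/def2-TZVP: of the steps counted, eight of ten or more bear that out. Taken as it is, this step's barrier at B3LYP-D3(BJ)/def2-SVP misses the one at ωB97M-V/def2-TZVP by 0.6 kcal/mol; the class's median added gives a sum of 85.6 kcal/mol, 1.4 kcal/mol away: within the allowance; on this step the median added makes the miss larger, not smaller. This step belongs to the 162 steps counted.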